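`c1ccc([C:8](/[CH:6]=[CH:7]\[CH:4]=[CH2:1])=[CH2:2])cc1`

A phenyl group on C8 is the one substituent that the six reacting carbons carry in `c1ccc([C:8](/[CH:6]=[CH:7]\[CH:4]=[CH2:1])=[CH2:2])cc1>>c1ccc([C:8]2=[CH:6][CH:7]=[CH:4][CH2:1][CH2:2]2)cc1`. Every other place on those six carbons holds hydrogen: C6, C7 and C4 bear one each, and the chain ends C1 and C2 are methylene ends with two each. C8 bears no hydrogen at all; its three neighbours are C2, C6 and the carbon of the phenyl ring that is attached to it. The phenyl group therefore stands right next to C2, one of the two chain ends, and right next to C6, a carbon of the middle double bond. The reactant `[CH2:1]=[CH:4]/[CH:7]=[CH:6]\[C:8](=[CH2:2])c1ccccc1` is an open-chain triene, with three double bonds in a row: C1-C4, C7-C6 and C8-C2. Two single bonds link them, C4-C7 and C6-C8. The middle double bond, C7-C6, is drawn cis, with C4 and C8 on the same side of it. The product `[CH:7]1=[CH:4][CH2:1][CH2:2][C:8](c2ccccc2)=[CH:6]1` is a cyclohexadiene, a six-membered ring of C1, C2, C8, C6, C7 and C4, with the phenyl group on C8.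

The step drawn here, read from left to right, is a 6 pi electrocyclic ring closure.

The two chain ends meet, so a ring closes: C1-C2 forms, and it is the one new bond of the step. No bond breaks. Each of the three drawn double bonds changes: C1-C4 drops to a single bond, C7-C6 drops to a single bond and C8-C2 drops to a single bond. The two drawn single bonds take their place: C4-C7 rises to a double bond and C6-C8 rises to a double bond. In the product the two double bonds run in a row through C4, C7, C6 and C8, and C1 and C2 are the two ring carbons that carry no double bond. The phenyl group stays on C8, which is now a ring carbon at one end of that diene and has C2 as its neighbour on the other side. The phenyl ring is drawn the same on both sides, and none of its own bonds changes. Every hydrogen stays on the carbon that bears it in the reactant, and nothing enters or leaves, so reactant and product are isomers.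

How far a bond has come means the share that it has made of its change in Wiberg bond order between the path's two ends; energies are electronic, at B3LYP-D3(BJ)/def2-SVP, in the gas phase, counted from the minimum at the reactant end of the path. 18.7 kcal/mol is the barrier, -26.9 kcal/mol the reaction energy. At the saddle point C1-C2 measures 2.27 Å (bond order 0.42). At the saddle point the forming bond has come 41% of its way; its class, 174 steps computed alike, has a median of 40%, with eight of ten from 37% to 41%: this step lies at the upper edge of that span, within a point of its end. Cut in two at their median reaction energy, -22.7 kcal/mol, these steps part so: the more downhill half has its saddle points at a median of 41%, the other half at 39%: 2 points apart, the more downhill half the further along, but step by step the tie is weak (a correlation of -0.45 between reaction energy and progress; short of -0.50): in this class the two halves do not part clearly; this step is of the more downhill half. From class to class: of the 87 classes computed alike, the third whose median reaction energies are the most downhill (-107.9 kcal/mol to -31.5 kcal/mol) has its classes' saddle points at a median of 27%, the middle third 39%, the third at the uphill end (-9.5 kcal/mol to +39.7 kcal/mol) 51%; this step's class, at -22.7 kcal/mol, is of the middle third; for related steps textbooks know this direction, the more downhill the earlier the saddle point, as the Hammond postulate; inside this step's own class, as said, the halves do not show it. Within 3 points of the median of this step's class: there lie eight of ten or more of its steps, and so much a next step of the class has to allow for.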